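`CCC/[CH:3]=[CH:2]/[C:8](C)(C)[S:4][C:6]#[N:5]`

We have two methyl groups on C8, a propyl chain on C3, and the sulfur S4 of the thiocyanate unit also on C8, with C2 between the two carbons: `CCC/[CH:3]=[CH:2]/[C:8](C)(C)[S:4][C:6]#[N:5]>>CCC[C@H:3]([CH:2]=[C:8](C)C)[N:5]=[C:6]=[S:4]`. As drawn, from left to right, this step is a [3,3]-sigmatropic rearrangement of an allylic cyanate or thiocyanate to an isocyanate or isothiocyanate. Let us follow the atoms along the board. The reacting atoms form a ring of six atoms at the transition state. N5-C3 forms and S4-C8 breaks. C2-C3 drops to a single bond, C8-C2 rises to a double bond, C6-S4 rises to a double bond, and N5-C6 drops from a triple to a double bond.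

What might a forecaster make of these structures alone? The forecaster reasoned that a carbon-sulfur bond on a tertiary centre should be weak. It reasoned that a partial positive charge developing at C8 should be well stabilised. The forecaster expected both points to bring the barrier down against a simple unsubstituted allyl thiocyanate. It argued that the nitrogen should be a good accepting terminus for the new bond. In the forecaster's view the climb should still cost more than a simple conformational change and less than a bond homolysis. For the energy of the reaction, the forecaster reasoned that a trisubstituted alkene should be a clear gain over a disubstituted one. It reasoned that the isothiocyanate arrangement should be more stable than the thiocyanate arrangement. The forecaster concluded that both effects should point the same way, toward a reaction distinctly downhill.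

To put a number on the climb, we settle our terms: here the level is ωB97M-V/def2-TZVP//B3LYP-D3(BJ)/def2-SVP in the gas phase, energies are told in electronic energy and a barrier is measured from the reactant at its lowest located minimum, save where something else is named. The calculation finds a barrier of 22.6 kcal/mol above the reactant at its lowest located minimum, in electronic energy at ωB97M-V/def2-TZVP//B3LYP-D3(BJ)/def2-SVP in the gas phase. The blind forecast of 24.0 kcal/mol for the barrier in electronic energy above the reactant at its lowest located minimum at ωB97M-V/def2-TZVP//B3LYP-D3(BJ)/def2-SVP in the gas phase came out 1.4 kcal/mol too high, which counts as a hit.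

Where does the count start? Ours is one molecule, with no partners to separate. The minimum at the reactant end of the path is a starting point of its own. From there we read a barrier of 22.6 kcal/mol above the minimum at the reactant end of the path, in electronic energy at ωB97M-V/def2-TZVP//B3LYP-D3(BJ)/def2-SVP in the gas phase.

Now we keep the geometries and change the level. On the geometries optimised at B3LYP-D3(BJ)/def2-SVP, the saddle point's and those of the minima on both sides, the barrier in electronic energy above the reactant at its lowest located minimum in the gas phase comes to 13.5 kcal/mol at B3LYP-D3(BJ)/def2-SVP, 12.6 kcal/mol at B3LYP-D3(BJ)/6-31G(d), 20.5 kcal/mol at ωB97X-D/6-311+G(d,p) and 22.6 kcal/mol at ωB97M-V/def2-TZVP. Let us take the two shifts in turn. From B3LYP-D3(BJ)/def2-SVP to B3LYP-D3(BJ)/6-31G(d)//B3LYP-D3(BJ)/def2-SVP the barrier, counted from the reactant at its lowest located minimum, moves by 0.9 kcal/mol: the two values count as about the same; both barriers are in electronic energy in the gas phase. From B3LYP-D3(BJ)/def2-SVP to ωB97X-D/6-311+G(d,p)//B3LYP-D3(BJ)/def2-SVP the barrier, counted from the reactant at its lowest located minimum, rises by 7.0 kcal/mol; both barriers are in electronic energy in the gas phase.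

Where does the step lead? The step shows a -2.7 kcal/mol reaction energy between the minima at the two ends of the path, in electronic energy at ωB97M-V/def2-TZVP//B3LYP-D3(BJ)/def2-SVP in the gas phase. It also shows a -10.4 kcal/mol reaction energy between the minima at the two ends of the path, in electronic energy at B3LYP-D3(BJ)/def2-SVP in the gas phase. We further find a -4.3 kcal/mol reaction energy between the reactant and the product, each at its lowest located minimum, in electronic energy at ωB97M-V/def2-TZVP//B3LYP-D3(BJ)/def2-SVP in the gas phase. The blind forecast of -9.0 kcal/mol for the reaction energy in electronic energy between the reactant and the product, each at its lowest located minimum at ωB97M-V/def2-TZVP//B3LYP-D3(BJ)/def2-SVP in the gas phase came out 4.7 kcal/mol too low.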